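`C1COC(/[CH:1]=[S+:7]/[O-:2])O1.CC(C)(C)[C:4]#[CH:5]`

What sits where? C1 carries one hydrogen and the dioxolane ring. S7 is double-bonded to C1 and carries O2, with a formal plus on sulfur and a formal minus on oxygen. C4 carries the tert-butyl group. C5 is the terminal alkyne carbon, with its hydrogen. Written out, the step is `C1COC(/[CH:1]=[S+:7]/[O-:2])O1.CC(C)(C)[C:4]#[CH:5]>>CC(C)(C)[C:4]1=[CH:5][C@@H:1](C2OCCO2)[S:7][O:2]1`. As drawn, from left to right, this step is a 1,3-dipolar cycloaddition of a sulfine (a thiocarbonyl oxide) to an alkyne.

I read the bonds off the drawing. C1-C5 forms. O2-C4 forms. C1-S7 drops to a single bond. C4-C5 drops from a triple to a double bond. The product ring holds five atoms: C1, C5, C4, O2 and S7.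

What would one expect from these structures? The forecaster reasoned that sulfines would be moderately reactive dipoles. It reasoned that an unactivated alkyne would be a sluggish partner. It expected a barrier somewhat above that of an activated alkene. It argued that uneven bond formation favouring C1-C5 should lower the barrier against a synchronous path. For the overall energy, the forecaster reasoned that two sigma bonds replacing two pi bonds should be strongly favourable. It expected the weak sulfur-oxygen single bond and the lost stabilisation of the sulfine to give some of that back.

Now I want numbers, so I fix the convention. The level is ωB97M-V/def2-TZVP//B3LYP-D3(BJ)/def2-SVP in the gas phase and the energies are given in electronic energy, unless something else is named; a barrier is counted from the separated molecules.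

I take the barrier next. The calculation finds a barrier of 19.2 kcal/mol in electronic energy above the separated molecules at ωB97M-V/def2-TZVP//B3LYP-D3(BJ)/def2-SVP in the gas phase. The blind forecast of 20.0 kcal/mol for the barrier in electronic energy above the separated molecules at ωB97M-V/def2-TZVP//B3LYP-D3(BJ)/def2-SVP in the gas phase lies 0.8 kcal/mol over the calculated value and counts as a hit.

That is bare electronic energy, and I now walk through the other kinds. Zero-point energy is the vibrational energy a molecule keeps even in its lowest state. With it I reach a barrier of 20.0 kcal/mol in electronic energy with zero-point energy above the separated molecules at ωB97M-V/def2-TZVP//B3LYP-D3(BJ)/def2-SVP in the gas phase. Enthalpy gives a barrier of 19.7 kcal/mol in enthalpy above the separated molecules at ωB97M-V/def2-TZVP//B3LYP-D3(BJ)/def2-SVP in the gas phase. For free energy I get a barrier of 31.9 kcal/mol in free energy (harmonic, 1 atm) above the separated molecules at ωB97M-V/def2-TZVP//B3LYP-D3(BJ)/def2-SVP in the gas phase. The low-mode treatment gives a barrier of 33.0 kcal/mol in free energy (low modes after Grimme, 1 atm) above the separated molecules at ωB97M-V/def2-TZVP//B3LYP-D3(BJ)/def2-SVP in the gas phase. Changing the standard state gives a barrier of 30.0 kcal/mol in free energy (harmonic, 1 M) above the separated molecules at ωB97M-V/def2-TZVP//B3LYP-D3(BJ)/def2-SVP in the gas phase. With the low modes treated too, I arrive at a barrier of 31.1 kcal/mol in free energy (low modes after Grimme, 1 M) above the separated molecules at ωB97M-V/def2-TZVP//B3LYP-D3(BJ)/def2-SVP in the gas phase.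

Now I keep the geometries and change the level. The barrier in electronic energy above the separated molecules in the gas phase, always with the saddle point and the minima on both sides as optimised at B3LYP-D3(BJ)/def2-SVP, comes to 8.0 kcal/mol at B3LYP-D3(BJ)/def2-SVP, 8.2 kcal/mol at B3LYP-D3(BJ)/6-31G(d), 12.4 kcal/mol at M06-2X/6-31G(d) and 19.2 kcal/mol at ωB97M-V/def2-TZVP. I measure against the geometry's own level. Going from B3LYP-D3(BJ)/def2-SVP to B3LYP-D3(BJ)/6-31G(d)//B3LYP-D3(BJ)/def2-SVP, in electronic energy in the gas phase, moves the barrier, counted from the separated molecules, by 0.3 kcal/mol, which counts as about the same. And going from B3LYP-D3(BJ)/def2-SVP to M06-2X/6-31G(d)//B3LYP-D3(BJ)/def2-SVP, in electronic energy in the gas phase, raises the barrier, counted from the separated molecules, by 4.4 kcal/mol.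

Where does the step lead? The path ends with a reaction energy in electronic energy between the minima at the two ends of the path at ωB97M-V/def2-TZVP//B3LYP-D3(BJ)/def2-SVP in the gas phase that comes to -52.9 kcal/mol. The same path shows a reaction energy in electronic energy between the minima at the two ends of the path at B3LYP-D3(BJ)/def2-SVP in the gas phase that comes to -61.8 kcal/mol. The step also has a reaction energy in electronic energy between the separate, relaxed molecules of the two sides at ωB97M-V/def2-TZVP//B3LYP-D3(BJ)/def2-SVP in the gas phase that comes to -58.6 kcal/mol. The blind forecast of -30.0 kcal/mol for the reaction energy in electronic energy between the separate, relaxed molecules of the two sides at ωB97M-V/def2-TZVP//B3LYP-D3(BJ)/def2-SVP in the gas phase lies 28.6 kcal/mol over the calculated value.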